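`CC(C)/[CH:6]=[S+:1]/[O-:3].Brc1ccc([CH:4]=[CH2:8])cc1`

How does the group on C4 of the alkene, 4-bromophenyl in one member and cyclobutyl in the other, affect the barrier for the addition of `CC(C)/[CH:6]=[S+:1]/[O-:3]` to that alkene?

In both alkenes, `[CH2:8]=[CH:4]c1ccc(Br)cc1` and `[CH2:8]=[CH:4]C1CCC1`, C4 carries the varied group and C8 is the terminal methylene end. In the other partner, C6 carries the isopropyl group and is double-bonded to S1, which bears O3. C6-C4 and O3-C8 form, and the reacting atoms make a ring of five atoms in an exo transition state. The varied group therefore sits directly on C4, an atom that gains a bond.

From the structures, the forecaster reasoned that C4 would carry a good share of the character developing at the transition state. It expected the aryl ring to spread that character over its conjugated system. The forecaster judged that the bromine at the far position would not disturb this much. It expected the saturated cyclobutyl group to offer no such delocalization at C4. The forecaster concluded that the 4-bromophenyl member would have the lower barrier and put a figure on the gap.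

For the energies, the level is ωB97M-V/def2-TZVP//B3LYP-D3(BJ)/def2-SVP in the gas phase and the energies are given in electronic energy, unless something else is named; a barrier is counted from the separated molecules. On the order of the two barriers, the blind forecast that the 4-bromophenyl member would have the lower barrier holds: the barrier in electronic energy above the separated molecules at ωB97M-V/def2-TZVP//B3LYP-D3(BJ)/def2-SVP in the gas phase for the cyclobutyl member, 22.2 kcal/mol, is higher than that for the 4-bromophenyl member, 18.8 kcal/mol. As for the size of the gap, the blind forecast of 3.0 kcal/mol for the gap by which the 4-bromophenyl member would lie below the other, both barriers taken in electronic energy above the separated molecules at ωB97M-V/def2-TZVP//B3LYP-D3(BJ)/def2-SVP in the gas phase, came out 0.4 kcal/mol too small, which counts as a hit. With the 4-bromophenyl group on C4, the barrier in electronic energy above the separated molecules at ωB97M-V/def2-TZVP//B3LYP-D3(BJ)/def2-SVP in the gas phase of the 4-bromophenyl member lies 3.4 kcal/mol below that of the cyclobutyl member.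

The transition states come next. The charges are IAO charges and the bond orders are of Wiberg's kind, in the IAO basis, at B3LYP-D3(BJ)/def2-SVP. The transition state is early in both members. At the carbon bearing the varied group the new bond is C6-C4, and there the two members are about the same in the share of its change in bond order that C6-C4 has made and the charge on C6, all at the transition state. The other new bond, O3-C8, sits at the terminal end of the alkene: the share of its change in bond order that O3-C8 has made at the transition state of the cyclobutyl member, 35%, is smaller than that at the transition state of the 4-bromophenyl member, 42%. Within the cyclobutyl member, at the transition state of the cyclobutyl member, C6-C4 and O3-C8 are about equally far along. On C8, the atom that receives O3, the charge on C8 at the transition state of the 4-bromophenyl member, -0.16 e, is more positive than that at the transition state of the cyclobutyl member, -0.20 e.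

At the end of the step, the reaction energy in electronic energy between the separate, relaxed molecules of the two sides at ωB97M-V/def2-TZVP//B3LYP-D3(BJ)/def2-SVP in the gas phase for the 4-bromophenyl member, -33.7 kcal/mol, is higher than that for the cyclobutyl member, -36.3 kcal/mol. The energies at the geometry's own level come last: the barrier in electronic energy above the separated molecules at B3LYP-D3(BJ)/def2-SVP in the gas phase for the cyclobutyl member, 11.1 kcal/mol, is higher than that for the 4-bromophenyl member, 7.5 kcal/mol.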